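Which bonds have to be made and which have to be broken in `CC(=O)[C:8]#[N+:7][O-:5].CCOC(=O)[C:1]#[CH:6]>>CCOC(=O)[c:1]1[c:8](C(C)=O)[n:7][o:5][cH:6]1`?

As drawn, from left to right, this step is a 1,3-dipolar cycloaddition of a nitrile oxide to an alkyne.

Two new bonds form, C8-C1 and O5-C6. Each joins an atom of one molecule to an atom of the other. No link between two atoms disappears entirely: the atoms bonded on the left stay bonded on the right. C8-N7 and C1-C6 are triple bonds on the left and ring bonds on the right. N7-O5 stands on both sides as the link between nitrogen and oxygen.

What are the two molecules? The nitrile oxide is `CC(=O)[C:8]#[N+:7][O-:5]`, a chain of C8, N7 and O5 in which C8 is triply bonded to N7 and N7 singly bonded to O5. N7 carries a formal positive charge and O5 a formal negative charge. The alkyne is `[CH:6]#[C:1]C(=O)OCC`, with C1 and C6 as its two triply bonded carbons.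

What sits on the reacting atoms? C8 bears an acetyl group, attached through its carbonyl carbon. C1 bears an ethyl ester group, also attached through its carbonyl carbon. C6 bears a hydrogen atom and is the terminal carbon of the alkyne. N7 and O5 bear no further group. Each of the two triple bonds, C8-N7 and C1-C6, thus has a carbonyl group next to it.

Which end of the alkyne meets which end of the nitrile oxide? As drawn, C1, the carbon with the ester group, goes to C8, the carbon with the acetyl group. C6, the carbon with the hydrogen, goes to O5.

What does the product look like? It is `CCOC(=O)[c:1]1[cH:6][o:5][n:7][c:8]1C(C)=O`. Its ring has five atoms: O5, N7, C8, C1 and C6, in that order round the ring. The acetyl group and the ester group stand on the neighbouring ring atoms C8 and C1, and the hydrogen stays on C6, next to O5. The formal charges of N7 and O5 are gone in the drawn product.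

What joins the two ends? At the saddle point the reacting atoms C8, N7, O5, C6 and C1 form a ring of five atoms, closed by the two forming bonds. The path runs from that saddle point down to both ends, to the complex of the two molecules on one side and to the product on the other. Where on that path does the saddle point lie?

Energies are electronic, at B3LYP-D3(BJ)/def2-SVP in the gas phase, counted from the complex of the two partners; how far a bond has come means the share made of its change in Wiberg bond order between the path's two ends. 15.2 kcal/mol up to the saddle point, -76.0 kcal/mol from end to end of the path. The saddle point has C8-C1 at 2.25 Å (bond order 0.24) and O5-C6 at 2.35 Å (bond order 0.19). There the two forming bonds have come 18% of their way on the mean; in its class, 118 steps computed alike, the median is 18% and eight of ten lie between 16% and 20%: this step lies inside that span. These steps split at their median reaction energy, -76.2 kcal/mol: the more downhill half has its saddle points at a median of 17%, the other half at 19%: in this class the bonds have come less far at the saddle points of the more downhill steps; this step is of the less downhill half. Over 87 classes computed alike the classes' saddle points lie at a median of 27% in the most downhill third of the classes, by their median reaction energies (-107.9 kcal/mol to -31.5 kcal/mol), of 39% in the middle third and of 51% in the third at the uphill end (-9.5 kcal/mol to +39.7 kcal/mol); this step's class, at -76.2 kcal/mol, stands in the first third; for related steps textbooks know this direction, the more downhill the earlier the saddle point, as the Hammond postulate.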